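`Cl[C:3]#[N+:6][O-:5].CC[C:2](C)=[CH2:1]`

The ring of reacting atoms at the transition state has five members, C3, N6, O5, C1 and C2, all labelled in the reaction `Cl[C:3]#[N+:6][O-:5].CC[C:2](C)=[CH2:1]>>CC[C@:2]1(C)[C:3](Cl)=[N:6][O:5][CH2:1]1`. Three of them come from the nitrile oxide `[O-:5][N+:6]#[C:3]Cl`, drawn as a chain of chlorine, C3, N6 and O5. C3 carries the chlorine atom and is joined to N6 by a triple bond, N6 bears a formal positive charge and O5 a formal negative charge. The other two atoms come from the alkene `[CH2:1]=[C:2](C)CC`. C1 is its terminal methylene carbon, and C2, the inner alkene carbon, carries a methyl group and an ethyl group. In the product `CC[C@@:2]1(C)[CH2:1][O:5][N:6]=[C:3]1Cl`, C3 is bonded to C2 and O5 is bonded to C1. Two bonds form, C3-C2 and O5-C1, and each joins one reactant to the other. N6 takes no new bond and stands between C3 and O5 in the product. C2-C1 drops to a single bond. C3-N6 is a double bond in the product, and the formal charges on N6 and O5 are gone. The product as drawn holds a five-membered ring of one oxygen, one nitrogen and three carbons. The oxygen end of the chain sits on the methylene carbon, and the carbon end sits on the carbon with the two alkyl groups. C2 now has four different substituents, the methyl group, the ethyl group, C1 and C3, and is a stereocentre as drawn. The methyl and ethyl groups on C2 and the chlorine on C3 take part in no bond change.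

Each number in a solvent rests on single points at the gas-phase geometries, in electronic energy at B3LYP-D3(BJ)/def2-SVP, and is set against the gas phase; the barrier is counted from the complex of the two partners; up to 0.5 kcal/mol counts as about the same. For this step the calculation finds a barrier of 11.7 kcal/mol in the gas phase. In acetonitrile the conductor-like model raises the barrier by 0.7 kcal/mol and SMD raises it by 0.1 kcal/mol: the second counts as about the same as in the gas phase. In toluene the conductor-like model raises the barrier by 0.3 kcal/mol and SMD raises it by 0.1 kcal/mol: both count as about the same as in the gas phase. Acetonitrile and toluene leave the barrier about where the other does, 0.4 kcal/mol apart, both in the conductor-like model. The charges are IAO charges. The labelled atoms are the methylene carbon C1, the alkene carbon C2 with its two alkyl groups, the chlorine-bearing carbon C3, the nitrogen N6 and the oxygen O5, and at them C3-C2 and O5-C1 form, C2-C1 drops to a single bond and C3-N6 changes from a triple to a double bond. The labelled atoms bear 0.25 e less charge, whatever its sign, at the transition state than at the reactant end of the path. In every 100 steps computed alike whose labelled atoms bear over 0.10 e less charge, signs aside, at the transition state, acetonitrile in the conductor-like model lowers the barrier in 31, raises it in 34 and leaves it about the same in 35: this step belongs to the 34 with the higher barrier; in SMD acetonitrile leaves this step's barrier about the same.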